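A: On seeing `[N:2]1(CCNCCC1)CCCOc1ccc(cc1)-c1ccc(cc1)C#N.C[CH2:5][Br:4]>>C[CH2:5][N@@+:2]1(CCCOc2ccc(-c3ccc(C#N)cc3)cc2)CCCNCC1.[Br-:4]`, the forecaster thought that charge would have to appear between two neutral partners.

B: Read me the structures before we go on. Which bonds are involved?

A: N2-C5 forms and C5-Br4 breaks. The substrate holds a seven-membered ring with two nitrogens, and a three-carbon chain links that ring to the oxygen on the biphenyl unit. The bromoethane offers its methylene carbon, C5, which bears the bromine and a methyl group.

B: How is the step classed?

A: The step is a substitution of halide by a tertiary amine.

B: What did the forecaster make of the height of the barrier?

A: The forecaster reasoned that only the attraction within the ion pair and the polarizability of the large substrate would offset the cost of that charge. The forecaster judged both reacting centres somewhat hindered, with three alkyl groups on N2 and a methyl group on C5. It reasoned that this should raise the barrier above that of a simple methyl transfer to a small amine.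

B: What did it set against that?

A: The forecaster argued that the amine should be a strong donor, that bromide should be a good leaving group and that the carbon-bromine bond should be fairly weak.

B: And the two bonds at the saddle point?

A: The forecaster expected C5-Br4 to be stretched well beyond its normal length, since it thought substantial ionization would be needed to stabilize the separated charges. It expected N2-C5 to be fairly advanced but clearly longer than in the product.

B: Now the calculation. What stands behind its numbers?

A: The energies and structures rest on OrbMol v2, a neural network potential. Counting starts at the complex of the two partners, in gas-phase electronic energy, unless said otherwise.

B: How large is the barrier?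

A: The step comes out with a 27.9 kcal/mol barrier. The blind guess of 25.0 kcal/mol for the barrier lies 2.9 kcal/mol under the calculated value. The path was followed from a single initial conformer.

B: What do the bond orders say at the transition state?

A: GFN2-xTB yielded the Wiberg bond orders and the charges. The computation yields N2-C5 with a bond order of 0.33 in the transition state and C5-Br4 with a bond order of 0.55.

B: Now the lengths. What about the new bond to nitrogen?

A: The optimised structures have N2-C5 at 1.51 Å at the product end. Beside that stands N2-C5 measuring 2.03 Å at the transition state. The forecast of 2.05 Å for N2-C5 is 0.02 Å longer than the calculated value.

B: And the carbon-bromine bond?

A: Here the computed structures give C5-Br4 of length 1.95 Å at the path's reactant end. Opposite it stands C5-Br4 measuring 2.51 Å in the transition structure. The forecast of 2.55 Å for C5-Br4 is 0.04 Å longer than the calculated value. The potential imitates ωB97M-V in def2-TZVPD.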